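Which bonds have to be made and broken in `[CH:1]#[N+:5][S-:3].C[C:7]1=[CH:2]CCC1=O>>C[C@:7]12C(=O)CC[C@H:2]1[CH:1]=[N:5][S:3]2`?

The step drawn here, read from left to right, is a 1,3-dipolar cycloaddition of a nitrile sulfide to an alkene. Two bonds have to be made: C1-C2 forms between the carbon of the nitrile sulfide and the ring carbon that bears a hydrogen, and S3-C7 forms between the terminal sulfur and the ring carbon that bears the methyl group. No bonded pair of atoms comes apart. C2-C7, the double bond of the cyclopentenone, drops to a single bond. C1-N5 is drawn triple in the nitrile sulfide and double in the product.

On the left, the nitrile sulfide is a chain of carbon, nitrogen and sulfur, with one hydrogen on C1, a positive formal charge on N5 and a negative one on S3. Its partner is a five-membered ring ketone. C7 stands next to the carbonyl carbon and carries the methyl group; C2 carries one hydrogen and a ring methylene. On the right stands one neutral bicyclic molecule, two five-membered rings sharing a bond. The new ring runs through C1, C2, C7, S3 and N5, and C2 and C7 are drawn as stereocentres.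

Electronic energies in the gas phase are used throughout; each reaction energy is taken between the separate, relaxed molecules of the two sides; the geometries come from B3LYP-D3(BJ)/def2-SVP and stay the same at both levels. This step's reaction energy reads -41.9 kcal/mol at M06-2X/def2-TZVP and -47.4 kcal/mol at ωB97M-V/def2-TZVP, a shift of -5.5 kcal/mol. Over 792 counted steps of this class, the shift has a median of -6.0 kcal/mol, eight of ten from -6.6 kcal/mol to -5.3 kcal/mol; among those counted, this step lies inside that span. With a further step of this class in hand, the reaction energy at ωB97M-V/def2-TZVP is estimated as the one at M06-2X/def2-TZVP less 6.0 kcal/mol, usually to within 0.7 kcal/mol, as far as that span reaches from the median; that margin is on the change of level alone. Applied to this step, the rule turns -41.9 kcal/mol into -47.9 kcal/mol (less 6.0 kcal/mol); the calculation at ωB97M-V/def2-TZVP has -47.4 kcal/mol, 0.5 kcal/mol away, inside the margin.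

How often such an estimate holds was counted on some computed cases of the class; for further cases it may hold less often.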